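`CCCc1ccc(-[c:1]2[n:3][s:7][c:6](=O)[o:2]2)cc1`

C1 carries a phenyl ring, and that phenyl ring carries a straight propyl chain at its para position. C6 carries a carbonyl oxygen. The step as drawn is `CCCc1ccc(-[c:1]2[n:3][s:7][c:6](=O)[o:2]2)cc1>>CCCc1ccc([C:1]#[N+:3][S-:7])cc1.O=[C:6]=[O:2]`. As drawn, from left to right, this step is a loss of carbon dioxide from a 1,3,4-oxathiazol-2-one to a nitrile sulfide.

The starting molecule, `CCCc1ccc(-[c:1]2[n:3][s:7][c:6](=O)[o:2]2)cc1`, is built around a five-membered ring that holds three different heteroatoms. Walking round it gives C1, N3, S7, C6 and O2, and O2 is bonded to C1, which completes the ring. C1 has three neighbours: the aryl carbon, N3 and O2. N3 lies between C1 and S7 and bears no further group. S7 lies between N3 and C6, and it too bears no further group. C6 lies between S7 and O2, with the carbonyl oxygen as its third neighbour. The phenyl ring and the propyl chain stand away from all the bonds that change, and they are drawn alike on both sides of the arrow.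

Two bonds break: C1-O2 and S7-C6. These are the two ring bonds that flank the C6 and O2 pair, and cutting them releases C6, O2 and the carbonyl oxygen as one three-atom unit. C6-O2 rises to a double bond. The other product, `CCCc1ccc([C:1]#[N+:3][S-:7])cc1`, keeps the aryl group on C1 and has a new triple bond, C1-N3. N3 now bears a formal positive charge, and S7 is a terminal atom with a formal negative charge. The small product is `O=[C:6]=[O:2]`, in which C6 bears two double-bonded oxygens.

Electronic energies in the gas phase, barriers from the reactant at its lowest located minimum; both levels on geometries from B3LYP-D3(BJ)/def2-SVP. This step's barrier is 33.5 kcal/mol at B3LYP-D3(BJ)/def2-SVP and 41.0 kcal/mol at ωB97M-V/def2-TZVP: it moves by +7.5 kcal/mol. That move has a median of +7.5 kcal/mol in its class (97 steps computed alike) and runs from +6.5 kcal/mol to +8.0 kcal/mol in eight of ten: this step lies inside that span. A next step of this class computed alike: its barrier at B3LYP-D3(BJ)/def2-SVP plus the class's median, give or take 1.0 kcal/mol, is what to expect at ωB97M-V/def2-TZVP: it held in eight of ten or more of these steps. On this step itself 33.5 kcal/mol with the median added gives 41.0 kcal/mol, 0.0 kcal/mol from the 41.0 kcal/mol at ωB97M-V/def2-TZVP: within that allowance.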